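Exam question: follow the step `F[C:4]Cl.COc1ccc([SiH3:7])cc1>>COc1ccc([SiH2:7][C@@H:4](F)Cl)cc1` along its path and state where its transition state lies and how high its barrier stands.

Answer: two bonds have to be made, C4-Si7 and C4-H7, and one has to be broken, Si7-H7. All three run among just three atoms, C4, Si7 and H7. In the reactant `F[C:4]Cl`, C4 is bonded to one fluorine and one chlorine and to nothing else. In the reactant `COc1ccc([SiH3:7])cc1`, Si7 carries three hydrogens, H7 among them, and is bonded to a benzene ring with a methoxy group at the opposite ring position. In the product `COc1ccc([SiH2:7][C@@H:4](F)Cl)cc1`, C4 is bonded to fluorine, chlorine, the former H7 and Si7, and Si7 keeps its ring and its two other hydrogens. The two reactants become one molecule. So H7 moves from Si7 to C4, and C4 goes from two bonds to four in the same step. Si7 has four bonds on both sides of the arrow, with C4 in the place of H7. C4 now bears four different groups, so the product is drawn with one defined stereocentre at C4. Neither the ring nor the methoxy group has a bond that changes. As drawn, from left to right, this step is an insertion of a singlet carbene into the Si-H bond of a hydrosilane.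

The setting, unless another is named: electronic energy, B3LYP-D3(BJ)/def2-SVP, the gas phase, with a barrier measured from the complex of the two partners. By bond order is meant the Wiberg bond order in the IAO basis, by charge the IAO charge. Along the path, the bonds to watch are C4-Si7, C4-H7 and Si7-H7: 4% of the way along the stretch of the path in which the bonds change, the electronic energy at B3LYP-D3(BJ)/def2-SVP in the gas phase lies 4.3 kcal/mol above the complex of the two partners; C4-Si7 measures 2.93 Å (bond order 0.07), C4-H7 measures 2.45 Å (0.04), Si7-H7 measures 1.50 Å (0.90).

Where does the transition state lie? The transition state is reached at 64% of the stretch of the path in which the bonds change. How high is the transition state? The calculation gives a barrier that comes to 8.4 kcal/mol in electronic energy above the complex of the two partners at B3LYP-D3(BJ)/def2-SVP in the gas phase. Beside it stands a barrier that comes to 8.1 kcal/mol in electronic energy above the complex of the two partners at ωB97M-V/def2-TZVP//B3LYP-D3(BJ)/def2-SVP in the gas phase. Is this transition state early or late? Early or late is judged here by the bond orders: on average the three forming and breaking bonds have come 37% of their way at the transition state (early under 40%, late over 60%), which makes it early; the place on the way, in per cent of the stretch, is a second measure. The path runs in one stage.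

What do C4-H7, Si7-H7 and C4-Si7 look like beyond the transition state? 98% of the way along the stretch of the path in which the bonds change, the electronic energy at B3LYP-D3(BJ)/def2-SVP in the gas phase lies 26.3 kcal/mol below the complex of the two partners; C4-Si7 measures 1.97 Å (bond order 0.78), C4-H7 measures 1.12 Å (0.90), Si7-H7 measures 2.05 Å (0.04). The path goes on beyond the point at 98% of that stretch: the energy there is still 38.8 kcal/mol above the minimum at the product end of the path. The step has a -65.1 kcal/mol reaction energy in electronic energy between the minima at the two ends of the path at B3LYP-D3(BJ)/def2-SVP in the gas phase.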